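What happens to the ring in this reaction, and how high is its barrier: `COc1cc[c:9](-[c:8]2[n:3][o:5][c:7](=O)[o:4]2)o1>>COc1cc[c:9]([N:3]=[C:8]=[O:4])o1.O=[C:7]=[O:5]`?

Start with the groups around the reacting atoms. C9 is a carbon of a furan ring and stands next to the furan oxygen. The other carbon beside that oxygen bears a methoxy group. A single bond joins C9 to C8, and C8 belongs to a second five-membered ring. Walk round that ring from C8 and you meet N3, O5, C7 and O4, and then you are back at C8. C7 also bears a carbonyl oxygen outside the ring, so three oxygens surround C7. The furan ring and its methoxy group appear unchanged on both sides of the arrow, and no atom on either side carries a formal charge.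

Now read the product side. C7, O5 and the carbonyl oxygen make up carbon dioxide. The remaining piece of the molecule is the methoxyfuran, with an isocyanate group on C9.

Next, follow each atom. C8 starts with three neighbours, C9, N3 and O4, and ends with N3 and O4 alone. N3 starts between C8 and O5 and ends between C8 and C9. O4 starts between C8 and C7 and ends on C8 alone. O5 starts between N3 and C7 and ends on C7 alone.

Written bond by bond, C9-C8 breaks, N3-O5 breaks and C7-O4 breaks. C9-N3 forms, so the furan carbon now stands on nitrogen. C8-O4 rises to a double bond, and O5-C7 rises to a double bond. All of this belongs to one step, with one saddle point between the reactant and the two products.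

So how high is that saddle point?

Each number in a solvent rests on single points at the gas-phase geometries, in electronic energy at B3LYP-D3(BJ)/def2-SVP, and is set against the gas phase; the barrier is counted from the minimum at the reactant end of the path; up to 0.5 kcal/mol counts as about the same. The calculation finds a barrier of 37.1 kcal/mol in the gas phase. With the conductor-like model, acetonitrile lowers the barrier by 2.6 kcal/mol; toluene lowers it by 1.3 kcal/mol. With SMD, acetonitrile lowers the barrier by 2.8 kcal/mol; toluene lowers it by 1.4 kcal/mol. The conductor-like model and SMD lie within 0.5 kcal/mol of each other in the barrier, for each solvent. The charges are IAO charges. The labelled atoms are C9 of the furan ring and C8, N3, O5, C7 and O4 of the other ring as drawn: at them C9-N3 forms, C9-C8, N3-O5 and C7-O4 break, and C8-O4 and O5-C7 rise to double bonds. The labelled atoms bear 0.38 e more charge, whatever its sign, at the transition state than at the reactant end of the path. Take 100 steps computed alike whose labelled atoms bear over 0.10 e more charge, signs aside, at the transition state: acetonitrile in the conductor-like model lowers the barrier in 62 of them, leaves it about the same in 21 and raises it in 17; this step is among the 62 with the lower barrier; in SMD acetonitrile lowers this step's barrier.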